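Notes to self on one step, as drawn: `c1cc[c:9](c2sc(nc21)N1CCN(CC1)[C@@H](c1nnnn1Cc1nccs1)CC)[F:4].[n-:2]1cccc1>>c1cc[c:9](-[n:2]2cccc2)c2c1nc(N1CCN([C@H](CC)c3nnnn3Cc3sccn3)CC1)s2.[F-:4]`

The forecaster thought the ring around C9 would be only weakly activated. The step is an attack by an anion at an aromatic carbon that carries a halogen. Two bonds change: C9-N2 forms and C9-F4 breaks. F4 is bonded to C9 in the substrate, and N2 is the anionic nitrogen of the pyrrolide. On the product side N2 is bonded to C9 and F4 is a fluoride anion.

The forecaster reasoned that no nitro or cyano group would help from ortho or para to C9. It expected the fused thiazole to withdraw only modestly, and it thought the piperazine nitrogen would reduce that further. Negative charge in the benzo ring should then find little stabilisation. The forecaster judged the pyrrolide to be a soft anion, much less basic than bare fluoride, and it reasoned that this should push the transition state late. The anion should also sit against the acidic methylene between the tetrazole and the thiazole in the reactants. Those contacts would be partly given up to reach C9, and that should raise the barrier. The forecaster inferred a value for the barrier from these points. It expected C9-F4 to be stretched at the saddle point. It also expected the late character to advance C9-N2 there.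

OrbMol v2 (a neural network potential) gave both energies and geometries. The scale is gas-phase electronic energy, from the partners' complex.

Now the height of the step, which has a barrier of 25.0 kcal/mol. The blind forecast of 29.0 kcal/mol for the barrier came out 4.0 kcal/mol too high. Across the whole equation there is a reaction energy of -18.1 kcal/mol, from the first minimum to the last, the products lying together as one complex. Just one starting arrangement and conformer of the partners was followed.

On to the bonds: Wiberg bond orders and charges are from GFN2-xTB. The product has C9-N2 measuring 1.41 Å at the product end. For the bond to nitrogen, the saddle point shows a C9-N2 bond order of 0.36 in the transition structure, and the optimised structure has a C9-N2 length of 2.00 Å at the saddle point. The guess of 1.80 Å for C9-N2 came out 0.20 Å too short. Over on the fluorine side, the reactant has a C9-F4 length of 1.35 Å in the path's first minimum. The saddle point shows a C9-F4 bond order of 0.93 at the transition state, with C9-F4 of length 1.37 Å at the transition state. The forecast of 1.88 Å for C9-F4 turned out 0.51 Å too long. The potential imitates ωB97M-V with def2-TZVPD. The energy of the saddle point was lowered by three tenths of a kcal/mol, to agree with DFT on steps of this kind.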